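The reactant side as drawn is a single chain: a carbon that bears a methyl group and a hydroxyl group is bonded to an amide nitrogen with one hydrogen, the amide carbonyl carbon is bonded directly to an aldehyde group. The whole change reads `CC(O)[NH:3][C:9](=O)[CH:8]=O>>CC(O)[N:3]=[C:9]=O.O=[CH2:8]`. One bond forms, C8-H3; two bonds break, N3-H3 and C9-C8. The products as drawn are an isocyanate and formaldehyde, and the product end of the path is one complex in which the product molecules lie side by side.

In the order reactant end of the path, transition state, product end, the bonds that change have these Wiberg orders (IAO basis, at B3LYP-D3(BJ)/def2-SVP): C8-H3 0.00, 0.34, 0.91; N3-H3 0.87, 0.34, 0.00; C9-C8 0.92, 0.35, 0.00; N3-C9 1.27, 1.52, 2.01.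

C9-C8 joins the amide carbonyl carbon to the aldehyde carbon, and C8-H3 joins that aldehyde carbon to the hydrogen drawn on the nitrogen; at the transition state C9-C8, which breaks, has gone through 62% of its change in bond order, the most among the bonds that form or break, and C8-H3, which forms, through 37%, the least. The reacting atoms H3, N3, C9 and C8 form a ring of four atoms at the transition state. A synchronicity of 1 would mean that the bonds that form or break (C8-H3, N3-H3 and C9-C8) have all gone through the same share of their change in bond order at the transition state; it is 0.85, and the bonds that only change their order are not counted in it.

The IAO charges on the named atoms, at B3LYP-D3(BJ)/def2-SVP, in e, again at the reactant end of the path, the transition state and the product end: H3 0.27, 0.28, 0.10; N3 -0.32, -0.41, -0.33; C9 0.37, 0.44, 0.50; C8 0.23, 0.07, 0.16.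

C8 is the aldehyde carbon, double-bonded to its oxygen, carrying one hydrogen of its own and attached to the amide carbonyl carbon in the reactant; on the way to the transition state C8 has become more negative by 0.16 e: the largest such shift among the named atoms. Reactant end of the path, transition state, product end: in that order, the sum of the Wiberg orders of the changing bonds that end at one atom: C8 (C8-H3 and C9-C8): 0.92, 0.69, 0.91, the transition state's the lowest of the three.

For the passage of H3 from the nitrogen to the aldehyde carbon with release of formaldehyde, the calculation gives a barrier in electronic energy above the minimum at the reactant end of the path at ωB97M-V/def2-TZVP//B3LYP-D3(BJ)/def2-SVP in the gas phase that comes to 93.3 kcal/mol.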